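Which bonds change when the alkyne and the borane of this step meet, and what barrier does the calculation give for it?

At the reacting carbons of the alkyne `[CH:6]#[CH:2]` sits one hydrogen each: C6 and C2 are joined by a triple bond and carry no other group. In the borane `[BH:5](Oc1ccccc1)Oc1ccccc1` the reacting boron B5 bears H5 and two phenoxy groups, and each oxygen of these groups links boron to a phenyl ring. Boron has three neighbours in this molecule, and no atom on either side of the step carries a formal charge. The step as drawn is `[CH:6]#[CH:2].c1ccc(O[BH:5]Oc2ccccc2)cc1>>c1ccc(O[B:5](Oc2ccccc2)[CH:6]=[CH2:2])cc1`. As drawn, from left to right, this step is a hydroboration of an alkyne by a free monomeric borane, boron and hydrogen adding to one side over four centres.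

The two carbons of the alkyne are alike as drawn, and the labels alone tell them apart: exchanging their roles gives the same product. Two bonds form and one breaks. C6-B5 forms, joining boron to one end of the alkyne. C2-H5 forms at the other end, and B5-H5 breaks, which takes H5 from boron to carbon. C6-C2 is a triple bond in the alkyne and a double bond in the product `[CH2:2]=[CH:6][B:5](Oc1ccccc1)Oc1ccccc1`. What is new in that product is a vinyl group on boron: C6 bears boron and its own hydrogen, and C2 bears the former H5 beside its own hydrogen.

Both barriers are electronic energies in the gas phase, counted from the separated molecules, on geometries from B3LYP-D3(BJ)/def2-SVP. At B3LYP-D3(BJ)/def2-SVP this step's barrier is 22.9 kcal/mol, at B3LYP-D3(BJ)/def2-TZVP 28.6 kcal/mol: a move by +5.7 kcal/mol. The class's own record, 126 steps computed alike: a median move of +4.9 kcal/mol, eight of ten from +3.5 kcal/mol to +6.2 kcal/mol: this step lies inside that span. What to allow for on a next step of this class computed alike: 1.4 kcal/mol around the barrier at B3LYP-D3(BJ)/def2-SVP with the class's median added, as in eight of ten or more of these steps. Taken as it is, this step's barrier at B3LYP-D3(BJ)/def2-SVP misses the one at B3LYP-D3(BJ)/def2-TZVP by 5.7 kcal/mol; with the median added it reads 27.8 kcal/mol and misses by 0.8 kcal/mol: within the allowance. This step belongs to the 126 steps counted.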